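What did the forecaster have in front of it, and what was withheld? It had the open enamide `CC(=O)[NH:6]/[CH:3]=[C:4](/C)C#N` and the closed product `CC(=O)[N@H+:6]1[CH-:3][C@@:4]1(C)C#N`, the list of bonds that change, and the question. It had no energy, no length and no bond order from any calculation.

The drawn structures already say a good deal. N6 carries an acetyl group and a hydrogen and is bonded to C3. C3 is doubly bonded to C4, and C4 carries a methyl group and a cyano group. In the product N6-C4 forms, so a three-membered ring of N6, C3 and C4 closes. N6 is drawn with a positive formal charge there, and C3 with a negative one. C4-C3 drops to a single bond.

From these structures the forecaster reasoned that the acetyl group would tie up the lone pair on N6. It expected that freeing this pair for the attack on C4 would cost energy. The forecaster thought that the negative charge would be badly placed on C3, where only the nitrogen could steady it. It expected the charge-separated small ring, with nothing around it to soften the charges, to lie a long way above the open chain. The forecaster concluded that the barrier would be very high. It inferred that a saddle point before so costly a product should look like that product, with the new bond already short.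

What has to be known to test this? To begin with, the shape of the path: the path has a single stage. Next, the distance between the two atoms that close the ring. The optimised saddle point, whose reacting atoms form a ring of three atoms, has N6-C4 at 1.79 Å at the transition state. On that distance, the forecast of 1.80 Å for N6-C4 is 0.01 Å longer than the calculated value and counts as a hit. For scale, the closed ring shows N6-C4 at 1.51 Å at the product end of the path.

A distance alone says nothing about how much bond there is, and that question needs a convention: charges are IAO charges and bond orders are Wiberg bond orders in the IAO basis, at B3LYP-D3(BJ)/def2-SVP. The saddle point then has N6-C4 with a bond order of 0.54 at the transition state, beside C4-C3 with a bond order of 1.14 and N6-C3 with a bond order of 0.98. How far along is the new bond? N6-C4 has covered 63% of the way to its product bond order. Where does that put the saddle point along the path? The blind forecast that the transition state would be late holds: the transition state is late.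

Does charge move as the ring closes? On the nitrogen the analysis finds -0.31 e on N6 at the reactant end of the path and -0.18 e on N6 at the transition state. The carbon under attack carries -0.05 e on C4 at the reactant end of the path and 0.13 e on C4 at the transition state.

Only the energies remain, and they need their own convention: the level is M06-2X/def2-TZVP//B3LYP-D3(BJ)/def2-SVP in the gas phase and the energies are given in electronic energy, unless something else is named; a barrier is counted from the minimum at the reactant end of the path. How costly is the closed ring? Its formation comes with a 75.5 kcal/mol reaction energy in electronic energy between the minima at the two ends of the path at M06-2X/def2-TZVP//B3LYP-D3(BJ)/def2-SVP in the gas phase. How high is the saddle point, and does the answer depend on the functional? In detail, on the geometries optimised at B3LYP-D3(BJ)/def2-SVP, the saddle point's and those of the minima on both sides, the barrier in electronic energy above the minimum at the reactant end of the path in the gas phase comes to 91.0 kcal/mol at B3LYP-D3(BJ)/def2-SVP, 89.1 kcal/mol at ωB97M-V/def2-TZVP and 89.8 kcal/mol at M06-2X/def2-TZVP. Against that last figure, the blind forecast of 65.0 kcal/mol for the barrier in electronic energy above the minimum at the reactant end of the path at M06-2X/def2-TZVP//B3LYP-D3(BJ)/def2-SVP in the gas phase lies 24.8 kcal/mol under the calculated value.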